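The structure `c1cccc2cc[cH:3][c:4](-[c:6]3[n:2]nn[n:5]3[CH2:1]CCN3CCC(Cc4ccccc4)CC3)[c:8]21`, case A, begins at a phenyl ring, and a methylene link leads to the carbon of a piperidine ring opposite the ring nitrogen. That nitrogen carries a propyl chain, whose far carbon, bearing H1, is bonded to N5 of a tetrazole ring, and C6 of that ring is bonded to C4 of a naphthalene unit. The structure `c1cc([CH2:9][n:12]2[c:11](-[c:10]3[c:16]4ncccc4cc[cH:14]3)[n:15]nn2)ccc1`, case B, begins at a phenyl ring as well, but a single methylene link, bearing H9, reaches N12 of the tetrazole ring, and C11 is bonded to C10 of a quinoline unit. In each the step is a biaryl-type turn through the plane. The bonds C6-C4 and C11-C10 each join a tetrazole carbon to a carbon of a fused pair of aromatic rings. Behind both energies and geometries stands OrbMol v2, a neural network potential. Around C6-C4 of case A, N5 bears a methylene carbon, N2 is bare, C8 belongs to a fused ring and C3 bears a hydrogen. Of the four atoms beside the axis of case B, N12 bears a methylene carbon, N15 is bare, C16 belongs to a fused ring and C14 bears a hydrogen. These neighbours correspond atom for atom, with H3 on C3 and H14 on C14, and the one difference at the axis lies a bond further out: C16 is bonded to the quinoline nitrogen, where C8 is bonded to a ring carbon. The molecules differ in more than the groups next to the axis. In the flat form of case A N5 lines up with C3, and N2 with C8. The angle between the two ring planes of case A moves from about 65° through 1° in the transition state to about 55°. On the edge where N5 of case A faces C3, the closest contact at the saddle point is H1···H3 at 1.88 Å. Barriers start from the first minimum, in gas-phase electronic energy. The turn meets a barrier of 5.6 kcal/mol for case A. A single starting conformer stands behind each barrier. The end of case A lies at 0.5 kcal/mol against the start, which counts as level. The potential approximates ωB97M-V in def2-TZVPD. At the transition state N12 of case B faces C14 and N15 faces C16. The angle between the two ring planes of case B reads 0° at the saddle, against about 55° in the first minimum and about 85° in the second minimum. On the edge where N12 of case B faces C14, the closest contact at the transition state is H9···H14 at 1.98 Å. The second path passes through a saddle point 12.8 kcal/mol above the start for case B. A single transition state was found in each molecule, and more may exist. Counted from the start, the final form of case B is 2.1 kcal/mol higher. The barrier of case B is 7.2 kcal/mol higher than that of case A.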